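The forecaster has the structures in front of it, the bonds that change, the level and the medium; what it does not have is any number from the calculation. We put on the board what it sees: `O=[S@@:5]1[CH2:8][CH:7]=[CH:4][C@H:9](C(F)F)[O:2]1>>O=[S:5]=[O:2].FC(F)/[CH:9]=[CH:4]/[CH:7]=[CH2:8]`.

As drawn, from left to right, this step is a retro-hetero-Diels-Alder loss of sulfur dioxide from a sultine to a diene.

Let us read the left side atom by atom. The ring of the reactant has six atoms: S5, C8, C7, C4, C9 and O2. S5 carries a further oxygen outside the ring, C8 is a methylene end, and C9 bears the difluoromethyl group. Two bonds break, C8-S5 and C9-O2, so the ring opens and sulfur leaves with both its oxygens. C7-C4 drops to a single bond, and C8-C7, C4-C9 and O2-S5 each rise to a double bond. The four carbons C8, C7, C4 and C9 end up as the chain of the diene.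

Now we follow the forecaster from those structures. The forecaster reasoned that both ring bonds to the sulfinyl group were weakly held, long and polar. The forecaster argued that a conjugated diene and a very stable small molecule on the product side would favour the cleavage. The forecaster thought the difluoromethyl group on C9 would pull electron density from the C9-O2 bond and ease its stretching. It expected that effect to lower the barrier slightly. It expected the carbon-sulfur bond to stretch the more, with sulfur large and the bond soft. The forecaster judged that both bonds would be substantially but incompletely stretched and that the diene would be only partly formed. The forecaster concluded that the transition state would sit in the middle of the path.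

Now we turn to the calculation, and we begin with the overall form of the path. In the calculation, the path has a single stage.

We take the carbon-sulfur bond next. The optimised reactant has C8-S5 measuring 1.86 Å at the reactant end of the path. Next comes C8-S5 measuring 2.26 Å at the transition state. The forecast of 2.45 Å for C8-S5 came out 0.19 Å too long.

The carbon-oxygen bond gets the same treatment on the board. The optimised reactant has C9-O2 measuring 1.43 Å at the reactant end of the path. Next comes C9-O2 measuring 1.93 Å at the transition state. For this second distance, the forecast of 2.05 Å for C9-O2 came out 0.12 Å too long, which counts as a hit. The guess that the carbon-sulfur bond would stretch the more does not hold: C9-O2 has lengthened more than C8-S5 at the transition state.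

Lengths alone leave us wanting a scale for the bonds, and the charges are IAO charges and the bond orders are of Wiberg's kind, in the IAO basis, at B3LYP-D3(BJ)/def2-SVP. The bond order of C8-S5 at the transition state, 0.42, and that of C9-O2, 0.42, are about the same. The saddle point also has a bond order of 1.36 for C8-C7 at the transition state, a bond order of 1.37 for C4-C9 and a bond order of 1.47 for C7-C4. Between S5 and O2 we read a bond order of 1.07 for O2-S5.

Now we set these values against the two ends of the path. C8-S5 stands at 52% of its change in bond order, and C9-O2 stands at 57% of its change in bond order. The two breaking bonds have made 54% of their change in bond order on average. Beside that figure we write a synchronicity of 0.95 at the transition state. The blind forecast that the transition state would be central holds: the transition state is central.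

That leaves the height of the climb, and barriers are counted from the minimum at the reactant end of the path; unless something else is named they are given in electronic energy, in the gas phase, at PBE0-D3(BJ)/def2-TZVP//B3LYP-D3(BJ)/def2-SVP. Between the two ends, the calculation has a reaction energy in electronic energy between the minima at the two ends of the path at PBE0-D3(BJ)/def2-TZVP//B3LYP-D3(BJ)/def2-SVP in the gas phase that comes to 7.4 kcal/mol.

Continuum models of a solvent come next on the board, acetonitrile and then toluene. Going from the gas phase to the SMD (solvation model based on density) continuum model of acetonitrile at B3LYP-D3(BJ)/def2-SVP, in electronic energy, moves the barrier, counted from the reactant at its lowest located minimum, by 0.4 kcal/mol, which counts as about the same. Going from the gas phase to the SMD (solvation model based on density) continuum model of toluene at B3LYP-D3(BJ)/def2-SVP, in electronic energy, moves the barrier, counted from the reactant at its lowest located minimum, by 0.1 kcal/mol, which counts as about the same.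

Back in the gas phase, we line up the functionals and basis sets on one board. On the geometries optimised at B3LYP-D3(BJ)/def2-SVP, the saddle point's and those of the minima on both sides, the barrier in electronic energy above the minimum at the reactant end of the path in the gas phase comes to 20.0 kcal/mol at B3LYP-D3(BJ)/def2-SVP, 19.0 kcal/mol at B3LYP/6-31G(d), 19.1 kcal/mol at B3LYP-D3(BJ)/6-31G(d), 28.0 kcal/mol at M06-2X/6-31G(d) and 19.9 kcal/mol at PBE0-D3(BJ)/def2-TZVP. The blind forecast of 21.0 kcal/mol for the barrier in electronic energy above the minimum at the reactant end of the path at PBE0-D3(BJ)/def2-TZVP//B3LYP-D3(BJ)/def2-SVP in the gas phase came out 1.1 kcal/mol too high, which counts as a hit.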